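The question is how the step `C[S:5]C.C[CH:2](C)[Cl:8]>>C[S+:5](C)[CH:2](C)C.[Cl-:8]` runs along its path and how high its barrier stands.

S5 carries two methyl groups and no formal charge. C2 carries two methyl groups, one hydrogen and Cl8, so it is a secondary carbon. Neither partner bears a charge as drawn, while the right-hand side shows a cation with a positive S5 and a chloride anion. S5-C2 forms and C2-Cl8 breaks, and these are the only two bonds that change. The step drawn here, read from left to right, is a bimolecular alkylation of a sulfide by an alkyl halide to a sulfonium salt.

The forecaster reasoned that the two methyl groups on C2 would raise the barrier. The forecaster judged that a moderate sulfur nucleophile and a moderate chloride leaving group would add to that height. The forecaster argued that the methyl groups would stabilize partial positive charge on C2, and that the weak nucleophile would let bond breaking run ahead of bond making. C2-Cl8 should therefore change before S5-C2. The forecaster concluded that a moderate nucleophile at a secondary centre would give a late transition state. The forecaster pictured one transition state with the inversion at C2 and the bond exchange coupled in a single event, so the path should run in one stage.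

To the calculation. Unless something else is named, an energy here is an electronic energy at B3LYP-D3(BJ)/ma-def2-SVP (with p functions on hydrogen) in a conductor-like polarizable continuum model of acetonitrile, and a barrier is counted from the complex of the two partners; the geometries were optimised in that medium too. By bond order is meant the Wiberg bond order in the IAO basis.

The atoms to watch along the path are S5, C2 and Cl8: 4% into the stretch of the path in which the bonds change, the electronic energy at B3LYP-D3(BJ)/ma-def2-SVP (with p functions on hydrogen) in a conductor-like polarizable continuum model of acetonitrile stands at 6.8 kcal/mol above the complex of the two partners; S5-C2 is 3.10 Å long (bond order 0.02), C2-Cl8 is 2.05 Å long (0.80).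

Where does the transition state lie? The transition state comes at 45% of the stretch of the path in which the bonds change. How do S5-C2 and C2-Cl8 stand there? 45% into the stretch of the path in which the bonds change, the electronic energy at B3LYP-D3(BJ)/ma-def2-SVP (with p functions on hydrogen) in a conductor-like polarizable continuum model of acetonitrile stands at 17.1 kcal/mol above the complex of the two partners; S5-C2 is 2.67 Å long (bond order 0.28), C2-Cl8 is 2.53 Å long (0.34). Now its position by bond order. The blind forecast that the transition state would be late does not hold: the two forming and breaking bonds have made 47% of their change in bond order at the transition state, on average: by that measure (under 40% early, over 60% late) it is central; where it lies on the way, in per cent of the stretch, is another measure.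

Do the two bonds change together or one after the other? The blind forecast that C2-Cl8 would change before S5-C2 along the path holds: along the path S5-C2 lags behind C2-Cl8. C2-Cl8 is half changed at 36% of the stretch of the path in which the bonds change, and S5-C2 is half changed at 60% of that stretch.

And how many stages does the path run in? The blind forecast that the path would run in one stage holds: the path runs in one stage.

How high is the barrier? The calculation gives a barrier of 25.5 kcal/mol in electronic energy above the complex of the two partners at ωB97M-V/def2-TZVP//B3LYP-D3(BJ)/ma-def2-SVP (with p functions on hydrogen) in a conductor-like polarizable continuum model of acetonitrile. Beside it stands a barrier of 17.1 kcal/mol in electronic energy above the complex of the two partners at B3LYP-D3(BJ)/ma-def2-SVP (with p functions on hydrogen) in a conductor-like polarizable continuum model of acetonitrile. The blind forecast of 25.0 kcal/mol for the barrier in electronic energy above the complex of the two partners at B3LYP-D3(BJ)/ma-def2-SVP (with p functions on hydrogen) in a conductor-like polarizable continuum model of acetonitrile was 7.9 kcal/mol too high.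

Past the saddle point, S5-C2 and C2-Cl8 come up once more: 97% into the stretch of the path in which the bonds change, the electronic energy at B3LYP-D3(BJ)/ma-def2-SVP (with p functions on hydrogen) in a conductor-like polarizable continuum model of acetonitrile stands at 1.6 kcal/mol above the complex of the two partners; S5-C2 is 2.07 Å long (bond order 0.82), C2-Cl8 is 3.07 Å long (0.03).

The point at 97% of that stretch is not the path's end: its energy stands 10.0 kcal/mol above the minimum at the product end of the path. The calculation assigns the step a -8.4 kcal/mol reaction energy in electronic energy between the minima at the two ends of the path at B3LYP-D3(BJ)/ma-def2-SVP (with p functions on hydrogen) in a conductor-like polarizable continuum model of acetonitrile.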